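Which bonds have to be made and broken when carbon monoxide leaves this ketone, `CC(=O)OC[C:6]1=[C:8](C(F)(F)F)[C@H:5]2CC[C@@H:9]1[C:3]2=[O:7]>>CC(=O)OC[C:6]1=[CH:9]CC[CH:5]=[C:8]1C(F)(F)F.[C-:3]#[O+:7]`?

The step drawn here, read from left to right, is a cheletropic loss of carbon monoxide from a cyclic ketone to a diene.

Let us start with the bonds. C5-C3 and C9-C3 break, and no bond forms between atoms that start apart. Now the reactant, piece by piece. It is a bridged bicyclic ketone with seven ring carbons. C5 and C9 are its bridgeheads, each with one hydrogen, and three bridges join them: the carbonyl carbon C3 alone, the alkene pair C8 and C6, and two methylene groups. C3 carries the carbonyl oxygen O7. Each of the two breaking bonds joins C3 to a bridgehead, and each bridgehead is also bonded to one alkene carbon: C5 to C8, and C9 to C6. C8 bears the trifluoromethyl group. C6 bears an acetoxymethyl group, a methylene whose oxygen carries an acetyl group.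

On the product side, the diene has a ring of six carbons. C5-C8 rises to a double bond. C6-C9 rises to a double bond as well, and C8-C6 drops to a single bond. C3 and O7 leave as carbon monoxide: C3-O7 is drawn double in the ketone and triple in the small molecule, with a negative formal charge on C3 and a positive one on O7.

Every structure stays as optimised in the gas phase; a solvent model changes the energy alone; as its zero a barrier has the reactant at its lowest located minimum; every barrier here is an electronic energy at B3LYP-D3(BJ)/def2-SVP.

This step's barrier stands at 34.8 kcal/mol in the gas phase and at 35.9 kcal/mol in a conductor-like polarizable continuum model of acetonitrile; that makes a shift of +1.1 kcal/mol.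

With 453 steps of this class counted, eight of ten shifts lie from +1.0 kcal/mol to +2.4 kcal/mol, around a median of +1.9 kcal/mol; this step is one of the counted; it lies within that span.

Should a further step of the class come up, to get the barrier in the conductor-like model of acetonitrile, add 1.9 kcal/mol to the one in the gas phase; the margin that goes with the estimate is 0.9 kcal/mol, the span's greatest distance from the median; the margin tells how well the one medium's barrier can stand in for the other's, nothing on the continuum model's accuracy.

This step's barrier by the rule is 34.8 kcal/mol plus 1.9 kcal/mol, which is 36.7 kcal/mol; computed in the conductor-like model of acetonitrile, the barrier is 35.9 kcal/mol; the two lie 0.8 kcal/mol apart, inside the margin; the barrier in the gas phase, left as it is, lies 1.1 kcal/mol from the value computed in the conductor-like model of acetonitrile.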